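I read the groups off the drawing first: `C=C[N:2]=[N+:4]=[N-:5].CCC[C:1]#[C:3]C>>C=C[n:2]1[n:4][n:5][c:3](C)[c:1]1CCC`. A vinyl group stands on N2, at one end of the chain of three nitrogens. N4 is the middle atom of that chain, and N5 is the other end. C1 and C3 are the two carbons of the triple bond. C1 carries a propyl chain and C3 carries a methyl group. Two bonds form: N2-C1 and N5-C3. The drawn product has a five-membered ring, so the vinyl group ends up on a ring nitrogen and the propyl chain on the ring carbon next to it. The methyl group ends up on the ring carbon next to N5.

As drawn, from left to right, this step is a 1,3-dipolar cycloaddition of an azide to an alkyne.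

Now I need energies. The saddle point and the minima on both sides were optimised at B3LYP-D3(BJ)/def2-SVP in the gas phase, and every other level here is a single point on those structures. Unless something else is named, an energy here is an electronic energy at B3LYP-D3(BJ)/def2-SVP in the gas phase and a barrier is counted from the separated molecules. How high is the barrier at the level of the geometry? What does each other level do to that number? How far apart do the reaction energies lie from level to level?

I commit to an order: two levels that share one basis set, then two that share another. I take the first of the opening pair, and from B3LYP-D3(BJ)/def2-SVP to B3LYP/6-31G(d)//B3LYP-D3(BJ)/def2-SVP the barrier, counted from the separated molecules, rises by 4.4 kcal/mol; both barriers are in electronic energy in the gas phase. Its partner is next, and from B3LYP-D3(BJ)/def2-SVP to B3LYP-D3(BJ)/6-31G(d)//B3LYP-D3(BJ)/def2-SVP the barrier, counted from the separated molecules, falls by 1.2 kcal/mol; both barriers are in electronic energy in the gas phase. Now I change basis set for the second pair, and from B3LYP-D3(BJ)/def2-SVP to M06-2X/def2-TZVP//B3LYP-D3(BJ)/def2-SVP the barrier, counted from the separated molecules, rises by 9.1 kcal/mol; both barriers are in electronic energy in the gas phase. For the last level, from B3LYP-D3(BJ)/def2-SVP to PBE0-D3(BJ)/def2-TZVP//B3LYP-D3(BJ)/def2-SVP the barrier, counted from the separated molecules, rises by 3.1 kcal/mol; both barriers are in electronic energy in the gas phase.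

That settles the shifts, and I turn to the barriers themselves, in the same order. My anchor comes first: the calculation gives a 15.3 kcal/mol barrier in electronic energy above the separated molecules at B3LYP-D3(BJ)/def2-SVP in the gas phase. The opening pair starts with a 19.7 kcal/mol barrier in electronic energy above the separated molecules at B3LYP/6-31G(d)//B3LYP-D3(BJ)/def2-SVP in the gas phase. Its partner carries a 14.1 kcal/mol barrier in electronic energy above the separated molecules at B3LYP-D3(BJ)/6-31G(d)//B3LYP-D3(BJ)/def2-SVP in the gas phase. In the second pair I write down a 24.4 kcal/mol barrier in electronic energy above the separated molecules at M06-2X/def2-TZVP//B3LYP-D3(BJ)/def2-SVP in the gas phase. The last entry on my list is an 18.4 kcal/mol barrier in electronic energy above the separated molecules at PBE0-D3(BJ)/def2-TZVP//B3LYP-D3(BJ)/def2-SVP in the gas phase.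

The product side is still open, so I go through the levels once more. My anchor here is a -70.1 kcal/mol reaction energy in electronic energy between the separate, relaxed molecules of the two sides at B3LYP-D3(BJ)/def2-SVP in the gas phase. The opening pair brings a -64.0 kcal/mol reaction energy in electronic energy between the separate, relaxed molecules of the two sides at B3LYP/6-31G(d)//B3LYP-D3(BJ)/def2-SVP in the gas phase, and then a -71.8 kcal/mol reaction energy in electronic energy between the separate, relaxed molecules of the two sides at B3LYP-D3(BJ)/6-31G(d)//B3LYP-D3(BJ)/def2-SVP in the gas phase. The second pair brings a -66.9 kcal/mol reaction energy in electronic energy between the separate, relaxed molecules of the two sides at M06-2X/def2-TZVP//B3LYP-D3(BJ)/def2-SVP in the gas phase, and then a -73.1 kcal/mol reaction energy in electronic energy between the separate, relaxed molecules of the two sides at PBE0-D3(BJ)/def2-TZVP//B3LYP-D3(BJ)/def2-SVP in the gas phase.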